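On the left of `Fc1cc(F)cc(C2([S@@H+:8][SiH2-:6])CC2)c1>>Fc1cc(F)cc(C2([S:8][SiH3:6])CC2)c1`, S8 carries H8, Si6 and a ring carbon, and Si6 carries two further hydrogens beside S8. As drawn, from left to right, this step is a shift of a hydrogen from sulfur to silicon in the Lewis adduct of a silylene with a single thiol molecule, the second half of the insertion into the S-H bond, computed in the gas phase. The reactant `Fc1cc(F)cc(C2([SH+:8][SiH2-:6])CC2)c1` has three bonds at S8 and a formal positive charge there, and three bonds at Si6 with a formal negative charge there. S8 is the one heavy atom on Si6. The other end of the molecule starts with a three-membered carbon ring. One of its carbons bears S8 and an aryl group, and the remaining two are methylene carbons. The aryl group is a benzene ring with a fluorine on each of the two positions meta to its point of attachment. Between the two sides of the drawing, the S8-H8 bond breaks and the Si6-H8 bond forms, and H8 passes from S8 to Si6. The product `Fc1cc(F)cc(C2([S:8][SiH3:6])CC2)c1` is a neutral sulfide with a silyl group on sulfur: S8 has two bonds, to Si6 and to the ring carbon, and Si6 has three hydrogens, the former H8 among them. Every barrier is taken from the reactant at its lowest located minimum; every structure stays as optimised in the gas phase; a solvent model changes the energy alone; every barrier here is an electronic energy at B3LYP-D3(BJ)/def2-SVP. For this step a barrier of 15.2 kcal/mol in the gas phase stands beside one of 19.2 kcal/mol in a conductor-like polarizable continuum model of acetonitrile; the shift with the change of medium is +4.0 kcal/mol. With 141 steps of this class counted, a median shift of +3.7 kcal/mol is found, and a span of +2.8 kcal/mol to +4.6 kcal/mol for eight of ten; this step, itself counted, lies within that span. For a further step that belongs to this class, its barrier in the gas phase plus 3.7 kcal/mol stands for the one in the conductor-like model of acetonitrile, in most cases within 0.9 kcal/mol (so far does the span reach from its median); the margin is on the shift alone, not on how true the continuum model is. This step's barrier by the rule is 15.2 kcal/mol plus 3.7 kcal/mol, which is 18.9 kcal/mol; computed in the conductor-like model of acetonitrile, the barrier is 19.2 kcal/mol, and that leaves 0.3 kcal/mol, inside the margin; the barrier in the gas phase, left as it is, lies 4.0 kcal/mol from the value computed in the conductor-like model of acetonitrile.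

How often such an estimate holds was counted on some computed cases of the class; for further cases it may hold less often.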